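How far does the barrier of this step differ from one level of theory to another?

Start with the ring of atoms in which the bonds change. In `C=CC[N+:5](=[CH2:8])[O-:1].Fc1ccc([C:9]#[CH:2])cc1>>C=CC[N:5]1[CH2:8][C:9](c2ccc(F)cc2)=[CH:2][O:1]1`, five reacting atoms form that ring at the saddle point: O1, N5, C8, C9 and C2.

Walk round it on the drawn structures. On the left, N5 carries the allyl group, a double bond to the methylene carbon C8 and a single bond to O1. N5 has a formal plus charge and O1 a formal minus charge. The other molecule ends in a carbon-carbon triple bond: C9 bears the fluorophenyl ring, and C2 bears a hydrogen.

The step drawn here, read from left to right, is a 1,3-dipolar cycloaddition of a nitrone to an alkyne.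

Two bonds form, C8-C9 and O1-C2. C8-N5 drops to a single bond, and C9-C2, triple on the left, is drawn double on the right. In the product, N5 and O1 are neutral as drawn and stay bonded to each other inside a five-membered ring. The double bond of the allyl group is drawn alike on both sides.

The saddle point and the minima on both sides were optimised at B3LYP-D3(BJ)/def2-SVP. Three other levels come in as single points on those geometries: ωB97X-D/def2-SVP, PBE0-D3(BJ)/def2-TZVP and M06-2X/6-311+G(d,p). So there are questions to put to them. How far from the number at the geometry's own level does each barrier stand? How high is each barrier? And how do the reaction energies compare across the same levels?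

What follows is electronic energy at B3LYP-D3(BJ)/def2-SVP in the gas phase, with each barrier counted from the separated molecules, wherever nothing else is named.

Begin with the level whose name carries the same basis set as the geometry's own: from B3LYP-D3(BJ)/def2-SVP to ωB97X-D/def2-SVP//B3LYP-D3(BJ)/def2-SVP the barrier, counted from the separated molecules, rises by 2.3 kcal/mol; both barriers are in electronic energy in the gas phase. Now let the functional and the basis set both change: from B3LYP-D3(BJ)/def2-SVP to PBE0-D3(BJ)/def2-TZVP//B3LYP-D3(BJ)/def2-SVP the barrier, counted from the separated molecules, rises by 2.1 kcal/mol; both barriers are in electronic energy in the gas phase. The last level brings another functional and another basis set again: from B3LYP-D3(BJ)/def2-SVP to M06-2X/6-311+G(d,p)//B3LYP-D3(BJ)/def2-SVP the barrier, counted from the separated molecules, rises by 4.1 kcal/mol; both barriers are in electronic energy in the gas phase.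

With the shifts in hand, turn to the barriers themselves, in the same order. The calculation gives the geometry's own level a barrier that comes to 8.3 kcal/mol in electronic energy above the separated molecules at B3LYP-D3(BJ)/def2-SVP in the gas phase. Next in line stands a barrier that comes to 10.6 kcal/mol in electronic energy above the separated molecules at ωB97X-D/def2-SVP//B3LYP-D3(BJ)/def2-SVP in the gas phase. After it comes a barrier that comes to 10.4 kcal/mol in electronic energy above the separated molecules at PBE0-D3(BJ)/def2-TZVP//B3LYP-D3(BJ)/def2-SVP in the gas phase. The list of barriers closes with a barrier that comes to 12.4 kcal/mol in electronic energy above the separated molecules at M06-2X/6-311+G(d,p)//B3LYP-D3(BJ)/def2-SVP in the gas phase.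

Now look at the two ends of the step, the separated molecules and the product with its new ring. The geometry's own level assigns them a reaction energy of -51.3 kcal/mol in electronic energy between the separate, relaxed molecules of the two sides at B3LYP-D3(BJ)/def2-SVP in the gas phase. The next entry is a reaction energy of -56.1 kcal/mol in electronic energy between the separate, relaxed molecules of the two sides at ωB97X-D/def2-SVP//B3LYP-D3(BJ)/def2-SVP in the gas phase. Then comes a reaction energy of -52.8 kcal/mol in electronic energy between the separate, relaxed molecules of the two sides at PBE0-D3(BJ)/def2-TZVP//B3LYP-D3(BJ)/def2-SVP in the gas phase. The remaining level gives a reaction energy of -49.7 kcal/mol in electronic energy between the separate, relaxed molecules of the two sides at M06-2X/6-311+G(d,p)//B3LYP-D3(BJ)/def2-SVP in the gas phase.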